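`COC(=O)C[N+:8](=[CH2:5])[O-:1].CO[CH:9]=[CH2:3]>>COC(=O)C[N:8]1[CH2:5][CH2:3][C@H:9](OC)[O:1]1`

`COC(=O)C[N+:8](=[CH2:5])[O-:1].C[CH:9]=[CH2:3]>>COC(=O)C[N:8]1[CH2:5][CH2:3][C@@H:9](C)[O:1]1`

One class holds both reactions shown: taken from left to right as drawn, either one is a 1,3-dipolar cycloaddition of a nitrone to an alkene.

One group separates the two reactions: the methoxy member carries a methoxy group on C9, and the methyl member carries a methyl group there. Two molecules stand on the left-hand side of each reaction. One is the nitrone, common to both members, with a double bond between C5 and N8, a positive formal charge on N8, and a negative formal charge on O1. Its partner is an alkene with a double bond between C3 and C9; C3 is a terminal methylene carbon, and C9 bears one hydrogen and the varied group. The right-hand side holds one molecule, with a saturated five-membered ring running through N8, C5, C3, C9 and O1 and closing back to N8, and it has no formal charges. Two bonds form: C5-C3 and O1-C9 are the new bonds. C5-N8 drops to a single bond, and C3-C9 drops to a single bond. The varied group sits directly on C9 on both sides, an atom whose bonds change: on the left-hand side C9 is an alkene carbon, and on the right-hand side it is the ring carbon bonded to O1 and C3.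

The same structures, those optimised at B3LYP-D3(BJ)/def2-SVP, are used at both levels; what is compared throughout is the electronic reaction energy in the gas phase; right-hand side less left-hand side, taken between the separate, relaxed molecules of the two sides: that is either member's reaction energy; reaction energies are ranked with their signs, the more negative being the lower, and not ranked at 1.0 kcal/mol or less apart.

Taken at B3LYP/def2-SVP, the reaction energy is -32.3 kcal/mol in the methoxy member's case and -29.6 kcal/mol in the methyl member's; the difference comes to 2.7 kcal/mol, and the lower value belongs to the methoxy member.

At B3LYP-D3(BJ)/def2-SVP the methoxy member shows a reaction energy of -40.4 kcal/mol, the methyl member one of -35.0 kcal/mol; the difference comes to 5.4 kcal/mol, and the lower value belongs to the methoxy member.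

The difference, the methyl member's reaction energy less the methoxy member's, is itself a reaction energy: that of a formal exchange, the methyl member's reaction run forwards and the methoxy member's run backwards.

The shifts from B3LYP/def2-SVP to B3LYP-D3(BJ)/def2-SVP are -8.1 kcal/mol (the methoxy member) and -5.4 kcal/mol (the methyl member): the difference goes from +2.7 kcal/mol to +5.4 kcal/mol, a change of 2.7 kcal/mol.

For 542 counted pairs from 654 reactions of the class, 0.6 kcal/mol is the median size of a difference's change, 7.2 kcal/mol that of a reaction energy's shift; in eight pairs out of ten the change is 1.2 kcal/mol or less; ranking is possible at B3LYP/def2-SVP for 382 pairs: at B3LYP-D3(BJ)/def2-SVP the ranking comes out the same in 344, opposite in 2, too close to call in 36; this pair was itself counted for the class.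

For a pair of the class that was not counted, take the difference as it stands at B3LYP/def2-SVP and use that value at B3LYP-D3(BJ)/def2-SVP: eight pairs out of ten stay within 1.2 kcal/mol; the lower member stays the lower in 344 of 382 pairs that can be ranked; a difference changes by 0.6 kcal/mol in the median, a reaction energy on its own shifts by 7.2 kcal/mol: at least twice as much; the accuracy of either level is not what these counts test.

For this pair the rule is off by 2.7 kcal/mol, a miss outside the 1.2 kcal/mol that covers eight pairs in ten; at B3LYP/def2-SVP as at B3LYP-D3(BJ)/def2-SVP, the lower reaction energy belongs to the methoxy member.

How often such an estimate holds was counted on some computed cases of the class; for further cases it may hold less often.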